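Take `C=[C:2](C)[NH:5][C:8](=O)[N:4](C)O>>C=[C:2](C)[N:4](C)O.O=[C:8]=[NH:5]` and name the bonds that have to be made and broken: N4-C2 forms, N5-C2 breaks, N4-C8 breaks, and N5-C8 rises to a double bond. A carbon-nitrogen bond forms, two carbon-nitrogen bonds break and a carbon-nitrogen single bond becomes a double bond: this step and the other members of its class, steps that start from one molecule, taken from a public data set and computed anew, share this pattern of bonds. The class takes in which changing bonds share an atom and leaves out all else in a structure; in size the members go up to 10 non-hydrogen atoms.

What are you starting from? It is a urea with a different group on each nitrogen. C8 is the carbonyl carbon, and its two single-bonded neighbours are N5 and N4. N5 carries one hydrogen and C2. What sits on C2? You find a methylene end, joined by a double bond, and a methyl group, which makes C2 an alkene carbon. And on N4? It bears a methyl group and a hydroxy group, with no hydrogen of its own. Which atoms do you need to watch? There are four: C2, N5, C8 and N4. At the saddle point they form a ring of four atoms. What do you get at the end? You get two molecules. One is an enamine, in which N4 now bears C2 beside its methyl and hydroxy groups. The other is isocyanic acid, in which C8 has two neighbours, its oxygen and N5, with a double bond to each, and N5 has C8 as its sole heavy neighbour.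

Barriers from the minimum at the reactant end of the path, in electronic energy, in the gas phase, on geometries optimised at B3LYP-D3(BJ)/def2-SVP. This step's barrier reads 59.6 kcal/mol at B3LYP/def2-SVP and 57.8 kcal/mol at B3LYP-D3(BJ)/def2-SVP, a move by -1.8 kcal/mol. That move has a median of -0.7 kcal/mol in its class (162 steps computed alike) and runs from -1.6 kcal/mol to +0.2 kcal/mol in eight of ten: this step lies under the lower end of that span. Here the allowance outweighs the class's median move, -0.7 kcal/mol; the barrier at B3LYP-D3(BJ)/def2-SVP of a next step computed alike is estimated by its barrier at B3LYP/def2-SVP with the class's median added, give or take 0.9 kcal/mol: of the steps counted, eight of ten or more bear that out. This step's own two misses: 1.8 kcal/mol with nothing added, 1.1 kcal/mol with the median added (58.9 kcal/mol against 57.8 kcal/mol); the second is outside the allowance. This step is itself among the 162 steps counted.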